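`C[SiH:4](C)[CH2:6][C:2](C1CC1)=[O:8]>>C[SiH:4](C)[O:8][C:2](C1CC1)=[CH2:6]`

`C[SiH:4](C)[CH2:6][CH:2]=[O:8]>>C[SiH:4](C)[O:8][CH:2]=[CH2:6]`

The two reactions drawn here belong to one class: read from left to right, each is a 1,3-shift of a silyl group from carbon to oxygen.

The single change between the two structures is the group on C2: a cyclopropyl ring in the cyclopropyl member, a hydrogen in the hydrogen member. The cyclopropyl member starts from a ketone, the hydrogen member from an aldehyde. In both, C2 is the carbonyl carbon, double-bonded to O8 and single-bonded to the methylene carbon C6. C6 carries Si4, a silicon with two methyl groups and one hydrogen on it. In both reactions the Si4-O8 bond forms and the Si4-C6 bond breaks. C6-C2 rises to a double bond and C2-O8 drops to a single bond. C2 is an end of neither Si4-O8 nor Si4-C6; it is directly bonded to C6 and to O8, one end of each. The products are dimethylsilyl enol ethers, with Si4 on O8 and C6 as a terminal methylene; each keeps its group on C2.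

The zero of both barriers is the reactant at its lowest located minimum; which barrier is the lower is said only for gaps over 1.0 kcal/mol; no structure is optimised anew in the solvent model: the geometries are the gas-phase ones; the barriers are given in electronic energy, all of them at B3LYP-D3(BJ)/def2-SVP.

In the gas phase the barrier is 32.9 kcal/mol for the cyclopropyl member and 35.0 kcal/mol for the hydrogen member: the two lie 2.1 kcal/mol apart, and the cyclopropyl member has the lower barrier.

In a conductor-like polarizable continuum model of acetonitrile, the cyclopropyl member has a barrier of 34.0 kcal/mol and the hydrogen member one of 36.0 kcal/mol; the gap is 2.0 kcal/mol, and the lower barrier is the cyclopropyl member's.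

The change from the gas phase to the conductor-like model of acetonitrile moves the cyclopropyl member's barrier by +1.1 kcal/mol and the hydrogen member's by +1.0 kcal/mol; the gap, the hydrogen member's barrier less the cyclopropyl member's, goes from +2.1 kcal/mol to +2.0 kcal/mol: a move of 0.1 kcal/mol.

With 196 pairs of 185 reactions of this class counted, a gap moves by 0.5 kcal/mol in the median where a barrier moves by 0.8 kcal/mol (sizes alone), and by 0.9 kcal/mol or less in eight pairs of ten; where the gap is called in the gas phase, in 127 pairs, the order holds in the conductor-like model of acetonitrile in 114, turns in none and is too close to call in 13; the count takes in this pair too.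

As for a further pair of this class, the gap in the gas phase carries over to the conductor-like model of acetonitrile as it is, within 0.9 kcal/mol in eight cases of ten; against a gap's 0.5 kcal/mol, a barrier's own median move is 0.8 kcal/mol: more, but not twice as much; what is counted is what the change of medium does to a pair's gap, not the error of the continuum model.

This pair's gap moves by 0.1 kcal/mol, within the allowance of 0.9 kcal/mol; the order of the two holds, with the cyclopropyl member the lower in the gas phase as in the conductor-like model of acetonitrile.

How often such an estimate holds was counted on some computed cases of the class; for further cases it may hold less often.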